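Bonds to make and break in `C[C:1](C)=[S+:4][O-:8].CO/[CH:3]=[CH:2]/C=O>>CO[C@H:3]1[C:1](C)(C)[S:4][O:8][C@@H:2]1C=O`: C1-C3 and O8-C2 form, and nothing is drawn as breaking outright. C1-S4 drops to a single bond, and C3-C2 drops to a single bond. Reading the left side: C1 carries two methyl groups and is doubly bonded to S4, and S4 holds the formal positive charge, with O8 on it holding the formal negative one. On the other molecule, C3 carries the methoxy group and C2 carries the formyl group. The right side has a five-membered ring running C1, S4, O8, C2, C3, with the methoxy group still on C3 and the formyl group still on C2.

As drawn, from left to right, this step is a 1,3-dipolar cycloaddition of a sulfine (a thiocarbonyl oxide) to an alkene.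

At the saddle point of this step the reacting atoms form a ring of five atoms, and its shape is endo, with the formyl group s-trans to the reacting C3-C2 double bond. That saddle point and the minima on both sides were optimised at B3LYP-D3(BJ)/def2-SVP in gas phase. Every other level below is a single point on those same structures.

Open questions for later me: how high is the barrier at each level, where does the right side of the step lie against the left, and how far does each barrier sit from the value at the geometry's own level?

Bookkeeping before any number: energies are given in electronic energy at B3LYP-D3(BJ)/def2-SVP in the gas phase, unless something else is named, and a barrier is counted from the separated molecules. The starting value is a barrier in electronic energy above the separated molecules at B3LYP-D3(BJ)/def2-SVP in the gas phase that comes to 21.9 kcal/mol. For the two sides of the step, the calculation has a reaction energy in electronic energy between the separate, relaxed molecules of the two sides at B3LYP-D3(BJ)/def2-SVP in the gas phase that comes to -27.5 kcal/mol.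

Now change the basis set alone, and the step has a barrier in electronic energy above the separated molecules at B3LYP-D3(BJ)/def2-TZVP//B3LYP-D3(BJ)/def2-SVP in the gas phase that comes to 32.2 kcal/mol. Set against B3LYP-D3(BJ)/def2-SVP, B3LYP-D3(BJ)/def2-TZVP//B3LYP-D3(BJ)/def2-SVP raises the barrier, counted from the separated molecules, by 10.4 kcal/mol, both in electronic energy in the gas phase. The two sides of the step, on this single point, are separated by a reaction energy in electronic energy between the separate, relaxed molecules of the two sides at B3LYP-D3(BJ)/def2-TZVP//B3LYP-D3(BJ)/def2-SVP in the gas phase that comes to -9.2 kcal/mol.

Next comes another basis set under the same functional stem, with a barrier in electronic energy above the separated molecules at B3LYP/6-31G(d)//B3LYP-D3(BJ)/def2-SVP in the gas phase that comes to 32.5 kcal/mol. Set against B3LYP-D3(BJ)/def2-SVP, B3LYP/6-31G(d)//B3LYP-D3(BJ)/def2-SVP raises the barrier, counted from the separated molecules, by 10.7 kcal/mol, both in electronic energy in the gas phase. Its entry for the two sides is a reaction energy in electronic energy between the separate, relaxed molecules of the two sides at B3LYP/6-31G(d)//B3LYP-D3(BJ)/def2-SVP in the gas phase that comes to -17.5 kcal/mol.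

Back to the basis set of the first single point, now with a new functional, the step shows a barrier in electronic energy above the separated molecules at PBE0-D3(BJ)/def2-TZVP//B3LYP-D3(BJ)/def2-SVP in the gas phase that comes to 31.4 kcal/mol. Set against B3LYP-D3(BJ)/def2-SVP, PBE0-D3(BJ)/def2-TZVP//B3LYP-D3(BJ)/def2-SVP raises the barrier, counted from the separated molecules, by 9.6 kcal/mol, both in electronic energy in the gas phase. Here the two sides come out with a reaction energy in electronic energy between the separate, relaxed molecules of the two sides at PBE0-D3(BJ)/def2-TZVP//B3LYP-D3(BJ)/def2-SVP in the gas phase that comes to -17.0 kcal/mol.

That basis set once again, with a third functional, and the saddle point comes out with a barrier in electronic energy above the separated molecules at ωB97X-D/def2-TZVP//B3LYP-D3(BJ)/def2-SVP in the gas phase that comes to 37.4 kcal/mol. For the two sides this single point has a reaction energy in electronic energy between the separate, relaxed molecules of the two sides at ωB97X-D/def2-TZVP//B3LYP-D3(BJ)/def2-SVP in the gas phase that comes to -15.7 kcal/mol. Set against B3LYP-D3(BJ)/def2-SVP, ωB97X-D/def2-TZVP//B3LYP-D3(BJ)/def2-SVP raises the barrier, counted from the separated molecules, by 15.5 kcal/mol, both in electronic energy in the gas phase.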